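I begin with the structures as drawn. In the nitrile oxide `Br[C:8]#[N+:3][O-:5]` a bromine sits on C8, C8 is joined to N3, and N3 carries O5. That gives me two reacting ends, C8 and O5. In the alkene `COC(=O)[C:4](OC(C)=O)=[CH2:7]` the double bond runs between C4 and C7. C7 is a bare methylene end. C4 carries two groups, the ester group and the acetoxy group. So the alkene has one open end and one end with no hydrogen left.

Now I count the ways to join them. There are two. On the substituted carbon at oxygen path, C8-C7 forms and O5-C4 forms, and the product is `COC(=O)[C@:4]1(OC(C)=O)[CH2:7][C:8](Br)=[N:3][O:5]1`. On the substituted carbon at carbon path, C8-C4 forms and O5-C7 forms, and the product is `COC(=O)[C@:4]1(OC(C)=O)[CH2:7][O:5][N:3]=[C:8]1Br`. Each way makes two new bonds and closes a five-membered ring. Each way C4-C7 drops to a single bond. Each way C8-N3 goes from a triple to a double bond. The fork is a matter of which end goes where.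

From the structures alone the forecaster reasoned that putting C8 onto C4 would force two heavily substituted centres together. It reasoned that C8 on the open C7 and the slim O5 on C4 would relieve most of that. The forecaster thought that the ester group would leave the alkene electron-poor at its far end. It thought that the acetoxy oxygen on C4 would stabilise positive character as the nucleophilic O5 arrived. The forecaster judged that the electrophilic C8 would pair naturally with the unsubstituted C7. The forecaster expected that the substituted carbon at oxygen path would have the lower barrier. It also guessed a size for the gap between the two barriers.

Now the two barriers: unless something else is named, an energy here is an electronic energy at ωB97M-V/def2-TZVP on geometries from B3LYP-D3(BJ)/def2-SVP in the gas phase, and a barrier is counted from the separated molecules. The blind forecast that the substituted carbon at oxygen path would have the lower barrier holds: the barrier in electronic energy above the separated molecules at ωB97M-V/def2-TZVP//B3LYP-D3(BJ)/def2-SVP in the gas phase on the substituted carbon at oxygen path, 8.3 kcal/mol, is lower than that on the substituted carbon at carbon path, 10.8 kcal/mol. As for the size of the gap, the blind forecast of 4.5 kcal/mol for the gap by which the substituted carbon at oxygen path would lie below the other, both barriers taken in electronic energy above the separated molecules at ωB97M-V/def2-TZVP//B3LYP-D3(BJ)/def2-SVP in the gas phase, came out 2.0 kcal/mol too large, which counts as a hit.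

I go to the saddle points next. The bond orders are of Wiberg's kind, in the IAO basis, at B3LYP-D3(BJ)/def2-SVP. I start with the substituted carbon at oxygen path and measure its two new bonds. The optimised structure shows lengths of 2.21 Å for C8-C7 and 2.49 Å for O5-C4 at the transition state of the substituted carbon at oxygen path. C8-C7 stands at 27% of its change in bond order, and O5-C4 stands at 14% of its change in bond order.

Now the substituted carbon at carbon path, with the same two questions. The calculation finds lengths of 2.27 Å for C8-C4 and 2.23 Å for O5-C7 at the transition state of the substituted carbon at carbon path. C8-C4 stands at 25% of its change in bond order, and O5-C7 stands at 28% of its change in bond order. O5-C7 and C8-C4 are about equally far along at the transition state of the substituted carbon at carbon path.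

Where do the two saddle points stand on the way to the products? The transition state is early in both paths.

I can now set the paths side by side. The substituted carbon at oxygen path is favoured over the substituted carbon at carbon path, of the paths computed. In numbers, the barrier in electronic energy above the separated molecules at ωB97M-V/def2-TZVP//B3LYP-D3(BJ)/def2-SVP in the gas phase of the substituted carbon at oxygen path lies 2.5 kcal/mol below that of the substituted carbon at carbon path.

What about the two five-membered rings themselves? The reaction energy in electronic energy between the separate, relaxed molecules of the two sides at ωB97M-V/def2-TZVP//B3LYP-D3(BJ)/def2-SVP in the gas phase on the substituted carbon at carbon path, -54.5 kcal/mol, is higher than that on the substituted carbon at oxygen path, -60.9 kcal/mol.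

One more pair of barriers remains for me to read. The barrier in electronic energy above the separated molecules at B3LYP-D3(BJ)/def2-SVP in the gas phase on the substituted carbon at carbon path, 6.2 kcal/mol, is higher than that on the substituted carbon at oxygen path, 2.6 kcal/mol.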